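`C[N:2]1[C:7](=[O:9])[C:5](=[O:10])[CH:3]=[C:6]1c1ccc(Br)cc1`

The forecaster thought first of the five-membered ring and its two adjacent carbonyl groups. That ring holds N2, C7, C5, C3 and C6. C7 carries O9, C5 carries O10, N2 carries a methyl group and C6 carries a bromophenyl group. The step as drawn is `C[N:2]1[C:7](=[O:9])[C:5](=[O:10])[CH:3]=[C:6]1c1ccc(Br)cc1>>C/[N:2]=[C:6](\c1ccc(Br)cc1)[CH:3]=[C:5]=[O:10].[C-:7]#[O+:9]`.

The step drawn here, read from left to right, is a loss of carbon monoxide from a pyrrole-2,3-dione to an imidoylketene.

Which bonds have to change? Two bonds break, N2-C7 and C7-C5, and C7 leaves the ring with O9 as carbon monoxide. N2, C6, C3 and C5 stay joined in an open chain. N2-C6 rises to a double bond, C3-C6 drops to a single bond and C5-C3 rises to a double bond.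

How far should each breaking bond stretch at the saddle point? The forecaster reasoned that C7-C5 was the weakest bond in the ring, since it joined two electron-poor centres. That bond should stretch the more of the two. The forecaster thought that N2-C7 had amide character and that donation from the nitrogen lone pair into the C7 carbonyl would hold it. That bond should resist stretching for longer.

How high should the barrier be? The forecaster argued that two sigma bonds had to break with only partial compensation from the new pi system and from the triple bond of the departing carbon monoxide. This step should be thermally demanding.

What should the transition state look like? The forecaster pictured it midway along the path. It reasoned that the ketene and the imine would be only partly developed while the leaving carbon monoxide would still be tethered through nitrogen.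

Now for the geometry of the first breaking bond. The path opens with N2-C7 measuring 1.40 Å at the reactant end of the path. The saddle point then shows N2-C7 measuring 2.08 Å at the transition state. The forecast of 1.75 Å for N2-C7 came out 0.33 Å too short.

The bond between the two carbonyl carbons comes next. The optimised reactant has C7-C5 measuring 1.57 Å at the reactant end of the path. The optimised saddle point has C7-C5 measuring 2.29 Å at the transition state. The forecast of 2.05 Å for C7-C5 came out 0.24 Å too short.

What does the step cost? The level is ωB97M-V/def2-TZVP//B3LYP-D3(BJ)/def2-SVP in the gas phase and the energies are given in electronic energy, unless something else is named; a barrier is counted from the minimum at the reactant end of the path. Between the two ends lies a 28.7 kcal/mol reaction energy in electronic energy between the minima at the two ends of the path at ωB97M-V/def2-TZVP//B3LYP-D3(BJ)/def2-SVP in the gas phase. The climb to the saddle point comes out as a barrier in electronic energy above the minimum at the reactant end of the path at ωB97M-V/def2-TZVP//B3LYP-D3(BJ)/def2-SVP in the gas phase that comes to 43.1 kcal/mol. The blind forecast of 38.0 kcal/mol for the barrier in electronic energy above the minimum at the reactant end of the path at ωB97M-V/def2-TZVP//B3LYP-D3(BJ)/def2-SVP in the gas phase came out 5.1 kcal/mol too low.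

What does the path look like? The path has a single stage.

How does the electron count on the ring atoms move along it? The charges are IAO charges and the bond orders are of Wiberg's kind, in the IAO basis, at B3LYP-D3(BJ)/def2-SVP. The departing carbon starts with 0.37 e on C7 at the reactant end of the path, and the saddle point has 0.17 e on C7 at the transition state. Its ring neighbour starts with 0.30 e on C5 at the reactant end of the path, and the saddle point has 0.44 e on C5 at the transition state. On the nitrogen the calculation has -0.17 e on N2 at the reactant end of the path, then -0.23 e on N2 at the transition state.

What has become of the bonds at the saddle point? The bond order of N2-C7 at the transition state, 0.32, is larger than that of C7-C5, 0.23. Along the chain that stays behind, the calculation finds a bond order of 1.67 for N2-C6 at the transition state and a bond order of 1.15 for C3-C6. The ketene end has a bond order of 1.51 for C5-C3 and a bond order of 2.00 for C5-O10. The departing carbonyl group has a bond order of 2.32 for C7-O9.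

How far along the path does that place the saddle point? N2-C7 has made 73% of its change in bond order, and C7-C5 has made 74% of its change in bond order. On average the two breaking bonds stand at 73% of their change in bond order, with a synchronicity of 0.99 at the transition state. The blind forecast that the transition state would be central does not hold: this is a late transition state.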